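What can be read off the drawing before any number is asked for? The reactant `[H]/N=C(N)\[C:8](C)=[CH:5]\[NH:1]N=C` is an open chain. N1 bears one hydrogen and is bonded to C5 on one side and to the nitrogen of a methylene imine group on the other. C5 carries one hydrogen and is drawn with a double bond to C8. C8 carries a methyl group and an amidine group. In the product `[H]/N=C(/N)[C@:8]1(C)[CH-:5][N@@H+:1]1N=C` a new bond N1-C8 forms, so N1, C5 and C8 make a ring of three atoms. The drawing puts a positive formal charge on N1 and a negative one on C5. The bond C8-C5 drops to a single bond. No bond is broken in the drawing.

What would one expect from this alone? The forecaster reasoned that the lone pair of N1 is tied up in the chain through to the amidine group, and that it would therefore not be freely available. It reasoned that closing so small a ring would cost the conjugation of the chain. It thought that separated charges with no surrounding medium should add to the cost, so the barrier was expected to be large. The forecaster inferred that the transition state should look like the product. The forecaster argued that only one bond forms and that the charges would build up continuously with the closure, so one smooth ascent was expected.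

To test any of this, two conventions have to be fixed. For energies, barriers are counted from the minimum at the reactant end of the path; unless something else is named they are given in electronic energy, in the gas phase, at B3LYP-D3(BJ)/def2-SVP. For the bonds, the bond orders are of Wiberg's kind, in the IAO basis and the charges are IAO charges.

Where do N1 and C8 stand near the start of the stretch? The calculation gives a point there: 9% into the stretch of the path in which the bonds change, the electronic energy at B3LYP-D3(BJ)/def2-SVP in the gas phase stands at 67.6 kcal/mol above the minimum at the reactant end of the path; N1-C8 is 2.02 Å long (bond order 0.16).

How high is the top? The calculation gives a barrier of 80.2 kcal/mol in electronic energy above the minimum at the reactant end of the path at B3LYP-D3(BJ)/def2-SVP in the gas phase. Does a second functional on the same geometry tell it differently? It gives a barrier of 77.6 kcal/mol in electronic energy above the minimum at the reactant end of the path at ωB97M-V/def2-TZVP//B3LYP-D3(BJ)/def2-SVP in the gas phase. On the height of the barrier: the blind forecast of 48.0 kcal/mol for the barrier in electronic energy above the minimum at the reactant end of the path at B3LYP-D3(BJ)/def2-SVP in the gas phase came out 32.2 kcal/mol too low.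

Where on the path does that top lie? By the calculation, the transition state comes at 57% of the stretch of the path in which the bonds change. On the position: the blind forecast that the transition state would be late holds: judged by how far the bond changes have come, the transition state is late.

What remains to look at beyond the top is the separation of N1 and C8 once more, and the energy that goes with it. The calculation gives this point: 75% into the stretch of the path in which the bonds change, the electronic energy at B3LYP-D3(BJ)/def2-SVP in the gas phase stands at 78.7 kcal/mol above the minimum at the reactant end of the path; N1-C8 is 1.69 Å long (bond order 0.67).

Is there any pause along the way? On the shape of the path: the blind forecast that the path would run in one stage holds: along the path the bonds change in one stage.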